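One look at `Clc1ccccc1[C:9]#[N+:7][O-:1].C1CC1[C:8]#[CH:5]>>Clc1ccccc1-[c:9]1[n:7][o:1][c:8](C2CC2)[cH:5]1` and the forecaster thought of a ring closing in one go.

The step drawn here, read from left to right, is a 1,3-dipolar cycloaddition of a nitrile oxide to an alkyne.

Partner A is `[O-:1][N+:7]#[C:9]c1ccccc1Cl`, which bears O1, N7 and C9, and partner B is `[CH:5]#[C:8]C1CC1`, which bears C5 and C8. In partner A, C9 carries the phenyl ring with its ortho chlorine and is triply bound to N7, which bears the positive formal charge, while O1 bears the negative one. In partner B, C8 carries the cyclopropyl ring and is triply bound to C5, the terminal carbon with its hydrogen. Two bonds form, C9-C5 and O1-C8, and the product holds a five-membered ring of C9, N7, O1, C8 and C5.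

How unequal should those two bonds be at the saddle point? The forecaster reasoned that the dipole carbon would be the better terminus and that the oxygen end would lag. It expected the carbon-oxygen distance to be the longer of the two.

How high should the barrier be? The forecaster reasoned that alkynes would be somewhat less reactive than comparable alkenes. It also assumed that the complex would sit below the separated partners.

What should the transition state look like? The forecaster argued that both forming distances would still be far from their final values and that the alkyne would have bent only partly. It judged that the transition state would be central.

Now the calculation, and the geometry of the saddle point. This structure carries a single imaginary frequency of 433i cm-1, and its reacting atoms form a ring of five atoms.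

How long are the two forming bonds there? The optimised structure has C9-C5 at 2.19 Å at the transition state. The forecast of 2.20 Å for C9-C5 was 0.01 Å too long, which counts as a hit. On the oxygen side the same structure has O1-C8 at 2.42 Å. The forecast of 2.62 Å for O1-C8 was 0.20 Å too long.

Where do these bonds end up? The closed ring has C9-C5 at 1.43 Å at the product end of the path and O1-C8 at 1.35 Å.

How far along the path does the saddle point stand? The bond orders are of Wiberg's kind, in the IAO basis and the charges are IAO charges, at B3LYP-D3(BJ)/def2-SVP. The forming bonds appear as C9-C5 with a bond order of 0.28 at the transition state and O1-C8 with a bond order of 0.17. Inside the partners come N7-O1 with a bond order of 1.44, C9-N7 with a bond order of 2.06 and C5-C8 with a bond order of 2.57. C9-C5 has covered 23% of the way to its product bond order, and O1-C8 has covered 15% of the way to its product bond order. The two forming bonds have made 19% of their change in bond order on average. The blind forecast that the transition state would be central does not hold: the saddle point is early.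

What does it cost to bring the partners into this shape? Energies are given in electronic energy at ωB97M-V/def2-TZVP//B3LYP-D3(BJ)/def2-SVP in the gas phase and a barrier is counted from the complex of the two partners, unless something else is named. The electronic distortion energy of partner A at B3LYP-D3(BJ)/def2-SVP in the gas phase, 17.0 kcal/mol, is larger than that of partner B, 5.6 kcal/mol. The 17.0 kcal/mol of electronic energy to distort partner A, the 5.6 kcal/mol of electronic energy to distort partner B and the electronic interaction energy of -11.7 kcal/mol between them add up to the barrier of 10.9 kcal/mol in electronic energy above the separated molecules at B3LYP-D3(BJ)/def2-SVP in the gas phase.

What lies at the far end of the path? The closed ring comes with a reaction energy of -76.7 kcal/mol in electronic energy between the minima at the two ends of the path at ωB97M-V/def2-TZVP//B3LYP-D3(BJ)/def2-SVP in the gas phase.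

One question remains, the climb itself. The calculation gives a barrier of 20.9 kcal/mol in electronic energy above the complex of the two partners at ωB97M-V/def2-TZVP//B3LYP-D3(BJ)/def2-SVP in the gas phase. The blind forecast of 14.0 kcal/mol for the barrier in electronic energy above the complex of the two partners at ωB97M-V/def2-TZVP//B3LYP-D3(BJ)/def2-SVP in the gas phase was 6.9 kcal/mol too low.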